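How far does the barrier of this step differ from one level of theory to another?

Let us begin with the drawings, before any energy. In `O=[C:7]=[CH:2]Br`, C2 carries the bromine and one hydrogen and is doubly bonded to C7, and C7 is in turn doubly bonded to its oxygen. In `CCC[CH:6]=[O:3]`, C6 carries one hydrogen and the propyl chain and is doubly bonded to O3. The product is `CCC[C@@H:6]1[C@@H:2](Br)[C:7](=O)[O:3]1`, a four-membered ring of C6, C2, C7 and O3. The bromine stays on C2, the propyl chain stays on C6, and C7 keeps its doubly bonded oxygen outside the ring.

Now read off the bonds. Two bonds form, C2-C6 and C7-O3. C2-C7 drops to a single bond, and C6-O3 drops to a single bond.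

Next comes your question. The saddle point and the minima on both sides were optimised at B3LYP-D3(BJ)/def2-SVP, and every other level is a single point on those geometries. Three things are open. What does going from the geometry's own level to each other level do to the barrier? How high is the barrier at each level? And what reaction energy does each level give?

One convention comes before the numbers: what follows is electronic energy at B3LYP-D3(BJ)/def2-SVP in the gas phase wherever nothing else is named, with each barrier counted from the separated molecules.

Take the shifts one level at a time, beginning with the level whose name differs from the geometry's own in the basis set alone. Start with that one: going from B3LYP-D3(BJ)/def2-SVP to B3LYP-D3(BJ)/6-31G(d)//B3LYP-D3(BJ)/def2-SVP, in electronic energy in the gas phase, lowers the barrier, counted from the separated molecules, by 1.7 kcal/mol. Then the name of the functional changes as well as the basis set: going from B3LYP-D3(BJ)/def2-SVP to M06-2X/def2-TZVP//B3LYP-D3(BJ)/def2-SVP, in electronic energy in the gas phase, raises the barrier, counted from the separated molecules, by 5.1 kcal/mol. The remaining level has a third name: going from B3LYP-D3(BJ)/def2-SVP to ωB97X-D/def2-SVP//B3LYP-D3(BJ)/def2-SVP, in electronic energy in the gas phase, raises the barrier, counted from the separated molecules, by 3.8 kcal/mol.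

Now the barriers themselves, in the same sequence. The optimisation's own energies give a barrier in electronic energy above the separated molecules at B3LYP-D3(BJ)/def2-SVP in the gas phase that comes to 14.5 kcal/mol. The first single point gives a barrier in electronic energy above the separated molecules at B3LYP-D3(BJ)/6-31G(d)//B3LYP-D3(BJ)/def2-SVP in the gas phase that comes to 12.8 kcal/mol. The second single point gives a barrier in electronic energy above the separated molecules at M06-2X/def2-TZVP//B3LYP-D3(BJ)/def2-SVP in the gas phase that comes to 19.6 kcal/mol. The third brings a barrier in electronic energy above the separated molecules at ωB97X-D/def2-SVP//B3LYP-D3(BJ)/def2-SVP in the gas phase that comes to 18.3 kcal/mol.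

The reaction energies remain, again in the same sequence. For the drawn reactants and the drawn product, the calculation has a reaction energy of -35.8 kcal/mol in electronic energy between the separate, relaxed molecules of the two sides at B3LYP-D3(BJ)/def2-SVP in the gas phase. The first single point brings a reaction energy of -37.6 kcal/mol in electronic energy between the separate, relaxed molecules of the two sides at B3LYP-D3(BJ)/6-31G(d)//B3LYP-D3(BJ)/def2-SVP in the gas phase. The second gives a reaction energy of -35.3 kcal/mol in electronic energy between the separate, relaxed molecules of the two sides at M06-2X/def2-TZVP//B3LYP-D3(BJ)/def2-SVP in the gas phase. The third gives a reaction energy of -40.4 kcal/mol in electronic energy between the separate, relaxed molecules of the two sides at ωB97X-D/def2-SVP//B3LYP-D3(BJ)/def2-SVP in the gas phase.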